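Take `C[c:3]1[n:10][n:11][cH:1][n:6][n:4]1.C[C:8]#[C:7]C(F)(F)F>>C[C@:3]12[N:10]=[N:11][C@H:1]([N:6]=[N:4]1)[C:7](C(F)(F)F)=[C:8]2C`: you have to make two new carbon-carbon bonds, C3-C8 and C1-C7. As drawn, from left to right, this step is a Diels-Alder reaction of an azine with an alkyne. What are the two molecules on the left? One is a six-membered ring of four nitrogens and two carbons, where N10 and N11 lie between C3 and C1 on one side, and N4 and N6 lie between them on the other. The second is an open-chain alkyne with its triple bond between C8 and C7. What do you have on the right? You have one bicyclic molecule with C3 and C1 as its bridgeheads, joined by three bridges of two atoms each: N10-N11, N4-N6 and C8-C7. Which bonds are gone? As drawn, none: each pair of atoms bonded on the left is still bonded on the right. What changes is the bond order. C3-N4, C3-N10, N6-C1 and N11-C1 each drop to a single bond. N4-N6 and N10-N11 each rise to a double bond. C8-C7 goes from triple to double. What sits at the reacting atoms? C3 carries a methyl group and C1 a hydrogen, while C8 carries a methyl group and C7 the trifluoromethyl group. The two levels differ in how the energy is computed, not in the structures: the geometries are those of B3LYP-D3(BJ)/def2-SVP; reaction energies are differences between the separate, relaxed molecules of the two sides; the comparison is of electronic energies in the gas phase. The reaction energy of this step is -31.4 kcal/mol at B3LYP/def2-SVP, -41.4 kcal/mol at B3LYP-D3(BJ)/def2-SVP: the reaction energy shifts by -10.0 kcal/mol. Within the class, over 182 counted steps, the same change of level shifts the reaction energy by -8.8 kcal/mol in the median, by -11.0 kcal/mol to -6.9 kcal/mol in eight of ten; among those counted, this step lies inside that span. For a further step in this class, its reaction energy at B3LYP/def2-SVP less 8.8 kcal/mol stands for the one at B3LYP-D3(BJ)/def2-SVP, give or take 2.2 kcal/mol, that span's farthest reach from its median; that margin is on the change of level alone. Worked on this step, -31.4 kcal/mol less 8.8 kcal/mol makes -40.2 kcal/mol, where B3LYP-D3(BJ)/def2-SVP gives -41.4 kcal/mol; the difference, 1.2 kcal/mol, is inside the margin; taken over unchanged, the value at B3LYP/def2-SVP would lie 10.0 kcal/mol from the one at B3LYP-D3(BJ)/def2-SVP.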